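The open-chain imine `C[CH:8](O)/[CH:7]=[N:4]\[CH2:2]N` carries a methyl group and a hydroxyl group on C8, which also bears one hydrogen atom and is bonded to C7. C7 bears one hydrogen atom and is doubly bonded to N4. N4 carries no hydrogen atom and is singly bonded to C2. C2 bears an amino group and two hydrogen atoms, and H2 is the one of these two that reacts. The step as drawn is `C[CH:8](O)/[CH:7]=[N:4]\[CH2:2]N>>C[CH2:8]O.N[CH:2]=[N+:4]=[CH-:7]`. Its class: steps of two public data sets, computed anew, in which bonds between the same elements form, break and change their order in the same pattern.

One molecule enters the step and two leave it. The chain is cut at C8-C7, the bond that links the carbon bearing the hydroxyl group to the imine carbon. The C2-H2 bond breaks as well, and the C8-H2 bond forms, so H2 passes from the carbon at one end of the imine unit to the carbon that stood beyond its other end. Two bonds thus break and one forms, all in the same step. The C2-N4 bond rises to a double bond. The methyl, hydroxyl and amino groups have no bond on the list of changes, and the carbon-nitrogen double bond at C7 stays double as drawn. The reactant has no formal charges and no ring. One product is ethanol, `C[CH2:8]O`, in which H2 is the new hydrogen atom on C8. The other is `[CH-:7]=[N+:4]=[CH:2]N`, in which N4 stands between two double bonds and bears a formal positive charge, C7 bears a formal negative charge, and C2 is left with its amino group and one hydrogen atom.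

Electronic energies in the gas phase, barriers from the minimum at the reactant end of the path; both levels on geometries from B3LYP-D3(BJ)/def2-SVP. Between B3LYP/def2-SVP and B3LYP-D3(BJ)/def2-SVP this step's barrier moves by -0.1 kcal/mol: from 81.5 kcal/mol to 81.4 kcal/mol. In its class, 79 steps computed alike, the same change comes to -0.2 kcal/mol in the median and to between -0.6 kcal/mol and +0.7 kcal/mol in eight of ten: this step lies inside that span. Between B3LYP/def2-SVP and B3LYP-D3(BJ)/def2-SVP the class's median move is small, -0.2 kcal/mol: on a next step of this class computed alike it is the allowance that counts: 0.9 kcal/mol around the barrier at B3LYP/def2-SVP with the median added, as in eight of ten or more of these steps. This step's own sum, 81.3 kcal/mol, misses its barrier at B3LYP-D3(BJ)/def2-SVP by 0.1 kcal/mol: within the allowance; with nothing added the two barriers lie 0.1 kcal/mol apart; this step is itself among the 79 steps counted. On the same geometries the more reliable ωB97M-V/def2-TZVP gives this step a barrier of 90.9 kcal/mol.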